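A: The forecaster thought first that the cyclopentadiene would add across the alkene of the substrate: `O=C(c1ccccn1)/[CH:6]=[CH:8]/c1cccc(O)c1.C1[CH:3]=[CH:2][CH:5]=[CH:1]1.FC(F)(F)c1cc(NC(=S)Nc2cc(C(F)(F)F)cc(C(F)(F)F)c2)cc(C(F)(F)F)c1>>O=C(c1ccccn1)[C@H:6]1[C@H:8](c2cccc(O)c2)[C@H:3]2C[C@@H:1]1[CH:5]=[CH:2]2.FC(F)(F)c1cc(NC(=S)Nc2cc(C(F)(F)F)cc(C(F)(F)F)c2)cc(C(F)(F)F)c1`. Read left to right, the step is a Diels-Alder reaction of an unsaturated carbonyl compound with a thiourea beside it.

B: Where do the two new bonds sit on the drawn structures?

A: C8-C3 joins the alkene carbon bearing the hydroxyphenyl ring to one end of the diene. C6-C1 joins the alkene carbon next to the ketone to the other end. The diaryl thiourea is drawn unchanged on both sides.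

B: What role did the forecaster give the diaryl thiourea?

A: The forecaster reasoned that it would bind the ketone oxygen as a double donor. The forecaster expected this contact to lower the acceptor orbital of the substrate.

B: What did that mean for the two new bonds?

A: The forecaster reasoned that the ketone would polarise the alkene and make C8 the electrophilic end. It expected the diene to attack C8 first, with C8-C3 forming ahead of C6-C1. The forecaster argued that binding at the carbonyl should widen that gap. It thought the aryl group on C8 would work against this somewhat. The forecaster expected a clearly asynchronous transition state.

B: And the height of the barrier?

A: The forecaster reasoned that the aryl group on C8 would raise the barrier by removing conjugation. It expected binding by the diaryl thiourea to recover part of that cost. The forecaster was shown the drawings, the changing bonds, the method and the questions, but no number.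

B: What stands behind the numbers that come next?

A: Both geometries and energies were obtained with a neural network potential named OrbMol v2. The potential was trained to match ωB97M-V/def2-TZVPD. Geometries and energies both carry a correction from a small network trained on similar steps at the potential's target DFT level. Gas-phase electronic energy is meant, measured from the reactant-side minimum; at the reactant end the molecules form one complex.

B: How high is the climb?

A: The step has a barrier that comes to 15.2 kcal/mol. The blind forecast of 17.0 kcal/mol for the barrier proved 1.8 kcal/mol too high. The barrier is counted from one conformer and arrangement of the partners, and a lower one may exist.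

B: And the energy of the whole step?

A: It comes with a reaction energy of -21.8 kcal/mol between the path's two minima, where the products stay together as one complex.

B: What of the carbons that stay bonded to each other?

A: Wiberg bond orders are those of GFN2-xTB. The alkene of the substrate shows a bond order of 1.38 for C6-C8 at the saddle. The ring of the cyclopentadiene carries a bond order of 1.41 for C3-C2, a bond order of 1.38 for C2-C5 and a bond order of 1.52 for C5-C1.

B: Now the first new bond. What scale do we have for it?

A: For scale, take C8-C3 measuring 1.57 Å at the path's end. Beside it stand a bond order of 0.39 for C8-C3 at the transition state and C8-C3 measuring 2.05 Å in the transition structure. The guess of 2.10 Å for C8-C3 lay 0.05 Å too long.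

B: And the other new bond?

A: Here the scale is C6-C1 measuring 1.58 Å at the product end of the path. Next to it come a bond order of 0.19 for C6-C1 in the transition structure and C6-C1 measuring 2.43 Å at the transition state. The forecast of 2.50 Å for C6-C1 proved 0.07 Å too long. Not drawn is a hydrogen bond at all three points, from a hydrogen on nitrogen of the diaryl thiourea to a carbonyl oxygen. The carbonyl group on the alkene lies away from the diene (exo), and the other approach is not told here.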